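`[CH3:5][OH:6].FC(F)[C:7](C1OCCO1)=[O:4]>>[CH2:5]=[O:6].FC(F)[C@H:7](C1OCCO1)[OH:4]`

`[CH3:5][OH:6].FC(F)[C:7](c1ccccn1)=[O:4]>>[CH2:5]=[O:6].FC(F)[C@@H:7](c1ccccn1)[OH:4]`

Read from left to right, both reactions drawn here are of one class: each is an uncatalysed transfer of two hydrogens from an alcohol to a carbonyl group.

Same in the 1,3-dioxolan-2-yl member and the 2-pyridyl member: the alcohol is methanol, with C5 carrying H5 and O6 carrying H6, and its partner is a ketone whose carbonyl is C7 double-bonded to O4, with a difluoromethyl group on C7. Two bonds form, H5-C7 and H6-O4. Two break, H5-C5 and O6-H6. H5 passes from C5 to C7, and H6 passes from O6 to O4. C5-O6 rises to a double bond and C7-O4 drops to a single bond. The products are formaldehyde, with C5 double-bonded to O6, and a secondary alcohol in which C7 carries the former H5, the hydroxyl oxygen O4 with the former H6 on it, the difluoromethyl group and the varied group. The one group that is changed is the other substituent on C7. In the 1,3-dioxolan-2-yl member it is a saturated five-membered ring with two oxygens, attached through the ring carbon between them. In the 2-pyridyl member it is a six-membered ring with one nitrogen, attached through the ring carbon next to that nitrogen. In each member the group sits directly on C7, a reacting atom that takes on H5, and it stays there in the product.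

One set of geometries, from B3LYP-D3(BJ)/def2-SVP, serves both levels; either member's barrier starts from the separated molecules; which barrier is the lower is said only for gaps over 1.0 kcal/mol; all barriers here are electronic energies in the gas phase.

The 1,3-dioxolan-2-yl member comes to a barrier of 18.4 kcal/mol at B3LYP/def2-SVP, the 2-pyridyl member to one of 25.7 kcal/mol; the gap is 7.3 kcal/mol, and the lower barrier is the 1,3-dioxolan-2-yl member's.

At B3LYP-D3(BJ)/def2-SVP the calculation gives 13.3 kcal/mol for the 1,3-dioxolan-2-yl member and 21.1 kcal/mol for the 2-pyridyl member: the 1,3-dioxolan-2-yl member has the lower barrier, by 7.8 kcal/mol.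

Set against B3LYP/def2-SVP, B3LYP-D3(BJ)/def2-SVP moves the 1,3-dioxolan-2-yl member's barrier by -5.1 kcal/mol and the 2-pyridyl member's by -4.6 kcal/mol: the gap (the 2-pyridyl member's barrier less the 1,3-dioxolan-2-yl member's) goes from +7.3 kcal/mol to +7.8 kcal/mol and so moves by 0.5 kcal/mol.

Among 257 counted pairs that 234 reactions of the class form, barriers move by 5.2 kcal/mol in the median, gaps by 0.6 kcal/mol, each taken without its sign; in eight of ten pairs the gap moves by 1.2 kcal/mol at most; where the gap is called at B3LYP/def2-SVP, in 150 pairs, the order holds at B3LYP-D3(BJ)/def2-SVP in 114, turns in none and is too close to call in 36; this pair is among those counted.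

When a further pair of the class is taken up, what the gap is at B3LYP/def2-SVP serves as the estimate at B3LYP-D3(BJ)/def2-SVP, and eight of ten stay within 1.2 kcal/mol of that; a single barrier is another matter: its median move, 5.2 kcal/mol, is at least twice the gap's, 0.6 kcal/mol; these numbers leave aside how near either level comes to the truth.

For this pair the gap's move is 0.5 kcal/mol: within the 1.2 kcal/mol that covers eight cases of ten; the 1,3-dioxolan-2-yl member has the lower barrier at B3LYP/def2-SVP and at B3LYP-D3(BJ)/def2-SVP alike: the order holds.

How often such an estimate holds was counted on some computed cases of the class; for further cases it may hold less often.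

The barriers are better taken from ωB97M-V/def2-TZVP, which on the same geometries gives 23.3 kcal/mol for the 1,3-dioxolan-2-yl member and 30.2 kcal/mol for the 2-pyridyl member.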